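`C[C:11]1=[C:3](C=O)[C@@H:10]2[C:8](=O)[O:9][C@H:1]1[CH:2]=[CH:6]2`

Start with what is drawn in the bicyclic lactone. C1 carries the ring oxygen O9 and stands next to C11, which bears the methyl group. C10 carries the lactone carbonyl carbon C8 and stands next to C3, which bears the aldehyde group. C11 and C3 share one ring double bond, and C2 and C6 share the other.

The reaction as drawn is `C[C:11]1=[C:3](C=O)[C@@H:10]2[C:8](=O)[O:9][C@H:1]1[CH:2]=[CH:6]2>>O=[C:8]=[O:9].C[c:11]1[cH:1][cH:2][cH:6][cH:10][c:3]1C=O`. The step drawn here, read from left to right, is a retro-Diels-Alder loss of carbon dioxide from the bicyclic adduct of a 2-pyrone and an alkyne. The bonds C10-C8 and C1-O9 break, so C8 and O9 leave as carbon dioxide. The carbons C1, C2, C6, C10, C3 and C11 remain as a benzene ring, with the methyl and aldehyde groups side by side.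

What should the structures promise? The forecaster reasoned that a new benzene ring and a free carbon dioxide molecule would drive the reaction strongly downhill. The forecaster expected the benzene ring to ease the climb by developing on the way to the saddle point. It reasoned that a carbon-oxygen bond and a carbon-carbon bond should break more easily than two carbon-carbon bonds. The forecaster judged that the methyl and aldehyde groups should hardly change the barrier.

How high is the climb? The level is ωB97M-V/def2-TZVP//B3LYP-D3(BJ)/def2-SVP in the gas phase and the energies are given in electronic energy, unless something else is named; a barrier is counted from the reactant at its lowest located minimum. The calculation gives a barrier of 22.4 kcal/mol in electronic energy above the reactant at its lowest located minimum at ωB97M-V/def2-TZVP//B3LYP-D3(BJ)/def2-SVP in the gas phase. The blind forecast of 28.0 kcal/mol for the barrier in electronic energy above the reactant at its lowest located minimum at ωB97M-V/def2-TZVP//B3LYP-D3(BJ)/def2-SVP in the gas phase was 5.6 kcal/mol too high.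

Does that number depend on the method? On the geometries optimised at B3LYP-D3(BJ)/def2-SVP, the saddle point's and those of the minima on both sides, the barrier in electronic energy above the reactant at its lowest located minimum in the gas phase comes to 16.9 kcal/mol at B3LYP-D3(BJ)/def2-SVP, 22.6 kcal/mol at M06-2X/6-311+G(d,p), 20.8 kcal/mol at PBE0-D3(BJ)/def2-SVP, 20.8 kcal/mol at ωB97X-D/6-311+G(d,p) and 22.4 kcal/mol at ωB97M-V/def2-TZVP. Each of these levels can be held against the level of the geometries. Set against B3LYP-D3(BJ)/def2-SVP, M06-2X/6-311+G(d,p)//B3LYP-D3(BJ)/def2-SVP raises the barrier, counted from the reactant at its lowest located minimum, by 5.7 kcal/mol, both in electronic energy in the gas phase. Next in line, set against B3LYP-D3(BJ)/def2-SVP, PBE0-D3(BJ)/def2-SVP//B3LYP-D3(BJ)/def2-SVP raises the barrier, counted from the reactant at its lowest located minimum, by 3.9 kcal/mol, both in electronic energy in the gas phase. Last, set against B3LYP-D3(BJ)/def2-SVP, ωB97X-D/6-311+G(d,p)//B3LYP-D3(BJ)/def2-SVP raises the barrier, counted from the reactant at its lowest located minimum, by 3.9 kcal/mol, both in electronic energy in the gas phase.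

What do continuum media do to the climb? Going from the gas phase to a conductor-like polarizable continuum model of acetonitrile at B3LYP-D3(BJ)/def2-SVP, in electronic energy, moves the barrier, counted from the reactant at its lowest located minimum, by 0.5 kcal/mol, which counts as about the same. With the second model of that solvent, going from the gas phase to the SMD (solvation model based on density) continuum model of acetonitrile at B3LYP-D3(BJ)/def2-SVP, in electronic energy, moves the barrier, counted from the reactant at its lowest located minimum, by 0.5 kcal/mol, which counts as about the same. Going from the gas phase to a conductor-like polarizable continuum model of toluene at B3LYP-D3(BJ)/def2-SVP, in electronic energy, moves the barrier, counted from the reactant at its lowest located minimum, by 0.2 kcal/mol, which counts as about the same. The remaining model gives its own entry: going from the gas phase to the SMD (solvation model based on density) continuum model of toluene at B3LYP-D3(BJ)/def2-SVP, in electronic energy, moves the barrier, counted from the reactant at its lowest located minimum, by 0.2 kcal/mol, which counts as about the same.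

Where does the step lead? The step has a reaction energy of -46.7 kcal/mol in electronic energy between the minima at the two ends of the path at ωB97M-V/def2-TZVP//B3LYP-D3(BJ)/def2-SVP in the gas phase. The path also has a reaction energy of -51.6 kcal/mol in electronic energy between the minima at the two ends of the path at B3LYP-D3(BJ)/def2-SVP in the gas phase. The two sides show a reaction energy of -42.5 kcal/mol in electronic energy between the separate, relaxed molecules of the two sides at ωB97M-V/def2-TZVP//B3LYP-D3(BJ)/def2-SVP in the gas phase. The blind forecast of -45.0 kcal/mol for the reaction energy in electronic energy between the separate, relaxed molecules of the two sides at ωB97M-V/def2-TZVP//B3LYP-D3(BJ)/def2-SVP in the gas phase was 2.5 kcal/mol too low.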